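What is the barrier of the step below, given that one and the same saddle point can be quoted in several kinds of energy?

The step is `C[C:2]([O:3][CH2:7][C:4](c1ccccc1)=[CH2:6])=[S:5]>>C[C:2](=[O:3])[S:5][CH2:6][C:4](c1ccccc1)=[CH2:7]`. On the left, C2 carries a methyl group, a double bond to S5 and a single bond to O3. O3 is joined to the methylene carbon C7, and C7 is joined to C4. C4 bears the phenyl group and a double bond to the methylene end C6. On the right, S5 is bonded to C6, and C7 has become the methylene end. The methyl group stays on C2, and the phenyl group stays on C4.

Reading across the arrow, S5-C6 forms and O3-C7 breaks. Around these two bonds, C2-O3 rises to a double bond and S5-C2 drops to a single bond. In the carbon chain, C7-C4 rises to a double bond and C4-C6 drops to a single bond.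

As drawn, from left to right, this step is a concerted [3,3] rearrangement of an O-allylic thiono compound to the S-allylic thiolo compound.

At the transition state the reacting atoms form a ring of six atoms, in the shape of a chair. Two questions are open. How high does this saddle point stand above the reactant, and what becomes of that number as one kind of energy replaces another?

Barriers are counted from the reactant at its lowest located minimum; unless something else is named they are given in electronic energy, in the gas phase, at ωB97M-V/def2-TZVP//B3LYP-D3(BJ)/def2-SVP.

The bare electronic energy is the starting point, and the calculation arrives at a barrier in electronic energy above the reactant at its lowest located minimum at ωB97M-V/def2-TZVP//B3LYP-D3(BJ)/def2-SVP in the gas phase that comes to 33.7 kcal/mol.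

The next kind of energy brings in the zero-point energy, and the saddle point then stands at a barrier in electronic energy with zero-point energy above the reactant at its lowest located minimum at ωB97M-V/def2-TZVP//B3LYP-D3(BJ)/def2-SVP in the gas phase that comes to 31.8 kcal/mol. Seen as a shift, at B3LYP-D3(BJ)/def2-SVP in the gas phase, electronic energy with zero-point energy in place of electronic energy lowers the barrier, counted from the reactant at its lowest located minimum, by 1.9 kcal/mol.

The enthalpy of activation is the enthalpy difference between the transition state and the reactant: the electronic energy difference corrected for zero-point energy, thermal energy and the pressure-volume term. For this step the enthalpy values are a barrier in enthalpy above the reactant at its lowest located minimum at ωB97M-V/def2-TZVP//B3LYP-D3(BJ)/def2-SVP in the gas phase that comes to 31.7 kcal/mol. As a shift, at B3LYP-D3(BJ)/def2-SVP in the gas phase, enthalpy in place of electronic energy lowers the barrier, counted from the reactant at its lowest located minimum, by 2.0 kcal/mol.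

Free energy comes next, and its harmonic form yields a barrier in free energy (harmonic, 1 atm) above the reactant at its lowest located minimum at ωB97M-V/def2-TZVP//B3LYP-D3(BJ)/def2-SVP in the gas phase that comes to 32.2 kcal/mol.

The treatment of the low modes is the following choice, and the form after Grimme yields a barrier in free energy (low modes after Grimme, 1 atm) above the reactant at its lowest located minimum at ωB97M-V/def2-TZVP//B3LYP-D3(BJ)/def2-SVP in the gas phase that comes to 32.1 kcal/mol.

The remaining choice is the standard state. The harmonic form, taken at the molar standard state, comes out as a barrier in free energy (harmonic, 1 M) above the reactant at its lowest located minimum at ωB97M-V/def2-TZVP//B3LYP-D3(BJ)/def2-SVP in the gas phase that comes to 32.2 kcal/mol. With the low modes after Grimme, the molar standard state yields a barrier in free energy (low modes after Grimme, 1 M) above the reactant at its lowest located minimum at ωB97M-V/def2-TZVP//B3LYP-D3(BJ)/def2-SVP in the gas phase that comes to 32.1 kcal/mol.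

The step leads to the product `C=C(CSC(C)=O)c1ccccc1`.

The path ends with a -11.6 kcal/mol reaction energy in electronic energy between the minima at the two ends of the path at B3LYP-D3(BJ)/def2-SVP in the gas phase.

The calculation also has a -13.7 kcal/mol reaction energy in electronic energy between the minima at the two ends of the path at ωB97M-V/def2-TZVP//B3LYP-D3(BJ)/def2-SVP in the gas phase.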